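I start with the drawing: `C(=C(\C=O)C)/[C@@H]1OC(=O)C(=C)[C@H]1[C@H](C[C:2](=[CH2:5])C(C)=O)OC(=O)/C(C)=C\C.C[CH:4]C>>[C@@H]([C@H]1[C@H](/C=C(\C)C=O)OC(C1=C)=O)(C[C:2](C(C)=O)[CH2:5][CH:4](C)C)OC(=O)/C(C)=C\C` C5 is a bare methylene carbon. C2, the other alkene carbon, carries an acetyl group and a methylene link to the rest of the substrate. C4 is the radical carbon of the isopropyl radical, with two methyl groups on it. The step is an addition of a carbon radical to the methylene carbon of an alkene that bears a carbonyl group. One bond must form: C5-C4. C5-C2 becomes a single bond. In the product the unpaired electron sits on C2.

What would one expect here? The forecaster reasoned that the radical is electron-rich and the alkene electron-poor because of the acetyl group on C2. It reasoned that charge should flow from the radical into the alkene. The forecaster expected an exothermic step because the radical on C2 would be delocalised into the ketone carbonyl. The forecaster concluded that the transition state should be early, with a long forming bond C5-C4. It reasoned that the radical would have to give up some of its binding to the substrate. The forecaster expected the barrier to combine an electronic rise with an entropic penalty.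

Now I commit to the transition state. The computed structure shows C5-C4 measuring 2.37 Å in the transition state and a C5-C2 distance of 1.35 Å in the transition state. The guess of 2.35 Å for C5-C4 came out 0.02 Å too short. For the alkene bond I set beside this a C5-C2 distance of 1.33 Å at the start of the path and a C5-C2 distance of 1.49 Å at the end of the path. For the new bond I note C5-C4 measuring 1.55 Å at the end of the path.

Next I want the height. For the energies, barriers start from the complex of the two partners, as gas-phase free energy (298 K, 1 atm, low modes after Grimme). The source of both energies and geometries is OrbMol v2 (a neural network potential). I arrive at a barrier that comes to 4.4 kcal/mol. The blind guess of 7.0 kcal/mol for the barrier lay 2.6 kcal/mol too high. The balance of the step is a reaction energy of -25.2 kcal/mol from the first minimum to the last. Just one starting conformer and arrangement of the partners was followed. The potential was trained to match ωB97M-V with def2-TZVPD.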